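`COC(=O)[N:9]=[N+:6]=[N-:3].N#CC[CH:1]=[CH2:4]>>COC(=O)[N:9]1[N:6]=[N:3][CH2:4][C@@H:1]1CC#N`

`COC(=O)[N:9]=[N+:6]=[N-:3].COC[CH:1]=[CH2:4]>>COC[C@@H:1]1[N:9](C(=O)OC)[N:6]=[N:3][CH2:4]1`

As drawn, from left to right, either reaction is a 1,3-dipolar cycloaddition of an azide to an alkene.

The single change between the two structures is the group on C1: the cyanomethyl member has a methylene unit there that carries a cyano group, and the methoxymethyl member has a methylene unit there that carries a methoxy group through its oxygen. C1 is an alkene carbon that gains a bond in the reaction, and the varied group is attached directly to it. The atoms of that group take part in no drawn bond change. Each alkene is terminal: C1 bears the varied group and one hydrogen, and C4 is a methylene end. The azide is the same molecule in both reactions. It has a methoxycarbonyl group on N9, and its chain runs from N9 through the formally positive N6 to the formally negative N3. Two bonds form, N9-C1 and N3-C4, and no bond breaks as drawn. N9-N6 drops to a single bond, and C1-C4 drops to a single bond. Each product is a neutral five-membered ring of N9, N6, N3, C4 and C1, with a double bond between N6 and N3. The methoxycarbonyl group stays on N9, and the varied group stays on C1.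

One set of geometries, from B3LYP-D3(BJ)/def2-SVP, serves both levels; for either member a barrier is the height above the separated molecules; which barrier is the lower is said only for gaps over 1.0 kcal/mol; the kind of energy and the medium stay the same throughout: electronic energy, in the gas phase.

The cyanomethyl member comes to a barrier of 11.7 kcal/mol at B3LYP-D3(BJ)/def2-SVP, the methoxymethyl member to one of 10.6 kcal/mol; the methoxymethyl member's is the lower by 1.1 kcal/mol.

The cyanomethyl member's barrier stands at 16.0 kcal/mol and the methoxymethyl member's at 15.5 kcal/mol at B3LYP-D3(BJ)/def2-TZVP; the gap, 0.5 kcal/mol, is too close to call.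

Set against B3LYP-D3(BJ)/def2-SVP, B3LYP-D3(BJ)/def2-TZVP moves the cyanomethyl member's barrier by +4.3 kcal/mol and the methoxymethyl member's by +4.9 kcal/mol; taken as the methoxymethyl member's barrier less the cyanomethyl member's, the gap is -1.1 kcal/mol at B3LYP-D3(BJ)/def2-SVP and -0.5 kcal/mol at B3LYP-D3(BJ)/def2-TZVP, a move of 0.6 kcal/mol.

For the 490 pairs counted in this class, which 505 reactions make up, a single barrier moves by a median of 4.1 kcal/mol, the gap of a pair by a median of 0.5 kcal/mol, signs left aside; eight of ten gaps stay within 1.0 kcal/mol; among the 278 pairs with a called gap at B3LYP-D3(BJ)/def2-SVP the order is the same at B3LYP-D3(BJ)/def2-TZVP for 234, the other way round for none and too close to call for 44; the count takes in this pair too.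

If a further pair of this class is in question, the gap at B3LYP-D3(BJ)/def2-SVP carries over to B3LYP-D3(BJ)/def2-TZVP as it is, within 1.0 kcal/mol in eight cases of ten; against a gap's 0.5 kcal/mol, a barrier's own median move is 4.1 kcal/mol: twice as much or more; what is counted is what the change of level does to a pair's gap, not the error of either level.

This pair's own move of the gap, 0.6 kcal/mol, lies within the 1.0 kcal/mol that covers eight cases of ten; and the order that is called at B3LYP-D3(BJ)/def2-SVP cannot be called at B3LYP-D3(BJ)/def2-TZVP.

How often such an estimate holds was counted on some computed cases of the class; for further cases it may hold less often.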